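Reaction as drawn: `c1ccc([C:1]2=[N:9][C@H:3](c3cccnc3)[CH2:8]2)cc1>>c1ccc([C:1](/[N:9]=[CH:3]\c2cccnc2)=[CH2:8])cc1`.

On the left, C1 carries a phenyl group and C3 carries a six-membered heteroaryl ring with one nitrogen, attached through the ring carbon two bonds away from that nitrogen. C3 also holds one hydrogen and is a stereocentre as drawn. C8 is a plain methylene with two hydrogens, and N9 has no hydrogen and no substituent beyond its two links within the ring.

Walk round the ring: C1 to N9 by a double bond, N9 to C3 by a single bond, C3 to C8 by a single bond, C8 back to C1 by a single bond. That is a four-membered ring of three carbons and one nitrogen.

On the right that ring is gone. The same four atoms stand in an open chain, in the sequence C8, C1, N9, C3, with a double bond at each end and a single bond in the middle. C8 is now a terminal methylene on C1, C1 still holds the phenyl group, and C3 still holds its hydrogen and the heteroaryl ring. C3 is no longer a stereocentre. Leaving the phenyl and heteroaryl rings aside, the left side has one double bond and the right side has two.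

So what must happen? One ring bond has to break, the one joining the heteroaryl-bearing carbon to the methylene carbon, and the drawing shows no new bond between atoms that were apart. The other three ring bonds all stay and each changes its order: the double bond of the ring becomes the single bond in the middle of the chain, and the two single bonds flanking it become the double bonds at the ends. The phenyl and heteroaryl rings carry no labels and are untouched as drawn.

How high is the barrier to this opening?

Energies are electronic, at B3LYP-D3(BJ)/def2-SVP; the barrier is counted from the minimum at the reactant end of the path; each number in a solvent rests on single points at the gas-phase geometries and is set against the gas phase; 0.5 kcal/mol or less counts as about the same.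

The calculation gives the ring opening a barrier of 35.1 kcal/mol in the gas phase.

The conductor-like model raises the barrier by 0.2 kcal/mol in acetonitrile and raises it by 0.1 kcal/mol in toluene: both count as about the same as in the gas phase.

SMD raises the barrier by 1.1 kcal/mol in acetonitrile and raises it by 1.2 kcal/mol in toluene.

The two continuum models part most for toluene: SMD gives a barrier 1.1 kcal/mol higher than the conductor-like model.

The charges are IAO charges.

The labelled atoms are the phenyl-bearing carbon C1, the ring nitrogen N9, the heteroaryl-bearing carbon C3 and the methylene carbon C8: C8-C3 breaks, C8-C1 rises to a double bond, N9-C3 rises to a double bond, and C1-N9 drops to a single bond.

The labelled atoms bear about as much charge, whatever its sign, at the transition state as at the reactant end of the path.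

Take 100 steps computed alike whose labelled atoms bear about as much charge, signs aside, at the transition state: acetonitrile in the conductor-like model lowers the barrier in 46 of them, leaves it about the same in 36 and raises it in 18; this step is among the 36 with about the same barrier; in SMD acetonitrile raises this step's barrier.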